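Which bonds change in this step, and where does its barrier stand among the steps of its class?

The step as drawn is `[CH3:7][OH:3].Clc1cccc([N:1]=[CH2:5])c1>>[CH2:7]=[O:3].Clc1cccc([NH:1][CH3:5])c1`. As drawn, from left to right, this step is an uncatalysed transfer of two hydrogens from an alcohol to an imine.

The groups at the reacting atoms can be read off the structures. The alcohol `[CH3:7][OH:3]` is methanol: C7 carries O3, H7 and two further hydrogens that take no part in the change, and O3 carries H3 beside its bond to C7. The imine `[CH2:5]=[N:1]c1cccc(Cl)c1` has a methylene end: C5 bears two hydrogens and a double bond to N1, with no carbon group attached. N1 bears an aryl group, a benzene ring with a chlorine meta to the ring carbon that is joined to N1. That ring has six carbons, and none of its bonds is among those that change.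

Two bonds break, H7-C7 and O3-H3, and two form, H7-C5 and H3-N1: the hydrogen on carbon passes to carbon, and the hydrogen on oxygen passes to nitrogen. C7-O3 rises to a double bond, and C5-N1 drops to a single bond. New in the products are the double bond of formaldehyde `[CH2:7]=[O:3]`, where C7 now bears two hydrogens and O3 none, and the methyl group of the secondary amine `[CH3:5][NH:1]c1cccc(Cl)c1`, where C5 now bears three hydrogens and N1 bears the former H3 beside the ring.

Geometries from B3LYP-D3(BJ)/def2-SVP; on them electronic energies in the gas phase, barriers from the separated molecules. +0.2 kcal/mol: by so much this step's barrier moves from M06-2X/def2-TZVP, 28.6 kcal/mol, to ωB97M-V/def2-TZVP, 28.8 kcal/mol. The 92 steps of its class computed alike show -0.2 kcal/mol in the median for that change, eight of ten between -0.6 kcal/mol and +0.2 kcal/mol: this step lies at the upper edge of that span. The class's median move, -0.2 kcal/mol, is small: what counts on a next step of this class computed alike is the allowance: the barrier at M06-2X/def2-TZVP with the median added came within 0.4 kcal/mol of the barrier at ωB97M-V/def2-TZVP in eight of ten or more of these steps. This step's own sum, 28.4 kcal/mol, misses its barrier at ωB97M-V/def2-TZVP by 0.4 kcal/mol: within the allowance; with nothing added the two barriers lie 0.2 kcal/mol apart; this step is one of the 92 steps counted.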